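Let us put on the board what the forecaster could see, and what it could not. It had the drawn structures, the list of bonds that change, the method and the medium. It had no energy, no length and no bond order from the calculation.

The reactant is `C[O:1][C:8](=O)[N:5]1[O:9][CH2:7]1`. It has a three-membered ring made of N5, O9 and C7, and N5 carries a methyl carbamate group through C8. The products are formaldehyde, `[O:9]=[CH2:7]`, and `C[O:1][N:5]=[C:8]=O`. Reading the two sides against each other, the ring has to come apart at both bonds to nitrogen: C7-N5 breaks and N5-O9 breaks. The methoxy oxygen has to change its place as well: C8-O1 breaks and N5-O1 forms. That makes four bonds as drawn, three that are lost and one that is new.

Now the reasoning from the structures alone. The forecaster pictured a nitrogen left short of electrons once formaldehyde departs, and it reasoned that the methoxy group would shift onto that nitrogen while the fragment leaves. The forecaster reasoned that the ring opening should therefore be advanced at the saddle point, while the migration should only be starting. From this it expected C7-N5 to be stretched well beyond a single bond, with formaldehyde taking shape. It expected C8-O1 to be stretched by a smaller amount, with O1 still anchored to C8 and starting to bridge toward N5. On the energy, the forecaster thought that cutting two ring bonds during a shift of an alkoxy group would be a demanding reorganisation, and it judged the alkoxy group to be a poor migrating group. The forecaster argued that advanced breaking set against an incipient new bond should make the transition state central.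

We turn to the geometry that the calculation finds. Before the stretch, the calculation has C7-N5 measuring 1.42 Å at the reactant end of the path, N5-O9 measuring 1.46 Å and C8-O1 measuring 1.34 Å. At the saddle point the calculation gives 1.91 Å for N5-O1 and 1.44 Å for C8-O1 and 2.06 Å for C7-N5 and 2.16 Å for N5-O9 at the transition state. The structure has a single imaginary frequency of 390i cm-1. What moves in that mode? For the ring carbon, of the stretching of the four forming and breaking bonds in the imaginary mode, C7-N5 makes up 47%, and for the ring oxygen, of the stretching of the four forming and breaking bonds in the imaginary mode, N5-O9 makes up 32%. On the migrating side, of the stretching of the four forming and breaking bonds in the imaginary mode, N5-O1 makes up 19%, and of the stretching of the four forming and breaking bonds in the imaginary mode, C8-O1 makes up 3%.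

How far has each bond gone? A word on the bookkeeping: charges are IAO charges and bond orders are Wiberg bond orders in the IAO basis, at B3LYP-D3(BJ)/def2-SVP. For the ring, C7-N5 stands at 73% of its change in bond order at the transition state, and N5-O9 stands at 75% of its change in bond order. For the shift of the methoxy group, N5-O1 stands at 42% of its change in bond order, and C8-O1 stands at 30% of its change in bond order. Setting the anchored bond beside the ring bond, the bond order of C8-O1 at the transition state, 0.77, is larger than that of C7-N5, 0.27. Over the whole set, the four forming and breaking bonds have made 55% of their change in bond order on average at the transition state, and the calculation gives a synchronicity of 0.77 at the transition state. As for the course of events, along the path the bonds change in one stage. Within it, along the path C7-N5 changes before C8-O1, and along the path N5-O9 changes before N5-O1.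

Now we need the height, and with it a convention: energies are given in electronic energy at ωB97M-V/def2-TZVP//B3LYP-D3(BJ)/def2-SVP in the gas phase, unless something else is named, and a barrier is counted from the minimum at the reactant end of the path. The calculation gives a barrier of 52.9 kcal/mol in electronic energy above the minimum at the reactant end of the path at ωB97M-V/def2-TZVP//B3LYP-D3(BJ)/def2-SVP in the gas phase. For the step as a whole it gives a reaction energy of 16.9 kcal/mol in electronic energy between the minima at the two ends of the path at ωB97M-V/def2-TZVP//B3LYP-D3(BJ)/def2-SVP in the gas phase.

That leaves the guesses, one by one. On the ring bond to carbon: the blind forecast of 2.10 Å for C7-N5 at the transition state came out 0.04 Å too long, which counts as a hit. On the bond that holds the methoxy oxygen: the forecast of 1.60 Å for C8-O1 came out 0.16 Å too long. On the place of the saddle point along the path: the blind forecast that the transition state would be central holds: the transition state is central. On the height: the blind forecast of 42.0 kcal/mol for the barrier in electronic energy above the minimum at the reactant end of the path at ωB97M-V/def2-TZVP//B3LYP-D3(BJ)/def2-SVP in the gas phase came out 10.9 kcal/mol too low.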